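I read the step first: `c1c(cc(OC)cc1/C(=C(/C(=C\c1ccccc1)[C:6](=O)[O-:7])C(OC)=O)C)OC.[CH3:4][Br:1]>>[C:6](C(=C/c1ccccc1)/C(=C(\C)c1cc(cc(c1)OC)OC)C(OC)=O)(=O)[O:7][CH3:4].[Br-:1]`. O7-C4 has to form. C4-Br1 has to break. Both bonds share the methyl carbon C4. The minus charge sits on O7 in the substrate and on Br1 in the products. The change drawn is a displacement of halide from an alkyl halide by a carboxylate.

How high is the saddle point between these two sides? Which kind of energy do I quote? And from which zero do I count it? I fix one convention before any number: counting starts at the separate molecules, in gas-phase electronic energy, save where noted. Behind geometries and energies stands a neural network potential named OrbMol v2. For the substrate and the bromomethane the computation shows a barrier of 2.7 kcal/mol above the separate molecules, in electronic energy. The barrier comes from a single initial conformer.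

Now I change the kind of energy and go to free energy. Its low modes are treated after Grimme: each vibration's entropy lies between that of a harmonic oscillator and that of a free rotor, the closer to the rotor the softer the vibration, and zero-point energy and enthalpy stay harmonic. Free energy (1 atm, 298 K, low modes treated after Grimme) instead of electronic energy lifts the barrier from the separate molecules by 11.9 kcal/mol. I write down a barrier of 14.6 kcal/mol above the separated molecules, in free energy.

Next question: from where do I count? The separate molecules are one zero. The two partners held together in one minimum are another. I take that second zero now. Here I find a barrier of 13.8 kcal/mol above the partners' complex, in electronic energy. From the complex of the two partners the electronic barrier is 11.1 kcal/mol higher than from the separate molecules. Last, I take free energy again. The calculation yields a barrier of 14.9 kcal/mol above the partners' complex, in free energy. The potential imitates ωB97M-V with def2-TZVPD.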